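Start with the two molecules as drawn. In the nitrile oxide `Clc1ccccc1[C:5]#[N+:9][O-:7]` the carbon end C5 carries an aryl ring with a chlorine ortho to the point of attachment, N9 stands in the middle, and the oxygen end O7 bears no group at all. In the alkene `C[C:2](F)=[CH2:6]` the carbon C2 carries a methyl group and a fluorine, while the other alkene carbon C6 is a plain methylene end.

Which bonds can form? Each end of the dipole must find an alkene carbon, and there are two ways of pairing them. On the substituted carbon at oxygen path, C5-C6 forms and O7-C2 forms: `Clc1ccccc1[C:5]#[N+:9][O-:7].C[C:2](F)=[CH2:6]>>C[C@:2]1(F)[O:7][N:9]=[C:5](c2ccccc2Cl)[CH2:6]1`. On the substituted carbon at carbon path, C5-C2 forms and O7-C6 forms: `Clc1ccccc1[C:5]#[N+:9][O-:7].C[C:2](F)=[CH2:6]>>C[C@@:2]1(F)[C:5](c2ccccc2Cl)=[N:9][O:7][CH2:6]1`. On both paths the alkene bond C6-C2 drops to a single bond and C5-N9 drops to a double bond. Either way a five-membered ring closes, with the methyl group and the fluorine on one ring carbon.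

What should decide between the two paths? The forecaster reasoned that the aryl ring on C5 would press against the methyl group and the fluorine if C5 met C2. It reasoned that pairing C5 with C6 and O7 with C2 would keep these groups apart. The forecaster argued that fluorine would donate lone-pair density into the alkene, and that the largest lobe of the highest occupied orbital would then lie on C6. It thought that C6 would be the best match for an electrophilic C5. It expected C2 to suit the nucleophilic O7. The forecaster expected that the substituted carbon at oxygen path would have the lower barrier, and it guessed a size for the gap between the two.

What follows is electronic energy at ωB97M-V/def2-TZVP on geometries from B3LYP-D3(BJ)/def2-SVP in the gas phase wherever nothing else is named, with each barrier counted from the separated molecules. The blind forecast that the substituted carbon at oxygen path would have the lower barrier holds: the barrier in electronic energy above the separated molecules at ωB97M-V/def2-TZVP//B3LYP-D3(BJ)/def2-SVP in the gas phase on the substituted carbon at oxygen path, 15.6 kcal/mol, is lower than that on the substituted carbon at carbon path, 18.2 kcal/mol. On the size of the gap, the blind forecast of 3.5 kcal/mol for the gap by which the substituted carbon at oxygen path would lie below the other, both barriers taken in electronic energy above the separated molecules at ωB97M-V/def2-TZVP//B3LYP-D3(BJ)/def2-SVP in the gas phase, came out 0.9 kcal/mol too large, which counts as a hit.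

Where do the forming bonds stand at each saddle point? Each one holds a ring of five reacting atoms: C5, N9, O7, C2 and C6. Bond orders are Wiberg bond orders in the IAO basis, at B3LYP-D3(BJ)/def2-SVP. The optimised structure with O7 facing C2 has C5-C6 at 2.22 Å and O7-C2 at 2.36 Å at the transition state of the substituted carbon at oxygen path. Here C5-C6 has made 31% of its change in bond order, and O7-C2 has made 19% of its change in bond order.

Now the other pairing. Its saddle point shows C5-C2 at 2.17 Å and O7-C6 at 2.24 Å at the transition state of the substituted carbon at carbon path. In bond order, C5-C2 has made 33% of its change in bond order, and O7-C6 has made 29% of its change in bond order. The transition state is early in both paths.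

How do the two paths stand against each other? The substituted carbon at oxygen path is favoured over the substituted carbon at carbon path, of the paths computed. In energy, the barrier in electronic energy above the separated molecules at ωB97M-V/def2-TZVP//B3LYP-D3(BJ)/def2-SVP in the gas phase of the substituted carbon at oxygen path lies 2.6 kcal/mol below that of the substituted carbon at carbon path.

What of the products? In `C[C@@:2]1(F)[CH2:6][C:5](c2ccccc2Cl)=[N:9][O:7]1` the carbon C2 is bonded to O7 and C6, and in `C[C@:2]1(F)[CH2:6][O:7][N:9]=[C:5]1c1ccccc1Cl` it is bonded to C5 and C6. The reaction energy in electronic energy between the separate, relaxed molecules of the two sides at ωB97M-V/def2-TZVP//B3LYP-D3(BJ)/def2-SVP in the gas phase on the substituted carbon at oxygen path, -56.3 kcal/mol, is lower than that on the substituted carbon at carbon path, -44.4 kcal/mol.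

One more comparison remains for the two barriers. The barrier in electronic energy above the separated molecules at B3LYP-D3(BJ)/def2-SVP in the gas phase on the substituted carbon at carbon path, 13.7 kcal/mol, is higher than that on the substituted carbon at oxygen path, 10.6 kcal/mol.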